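What a forecaster has here is the drawn reaction with its changing bonds, and no computed number: `N([C:2](=[O:8])[O:7][C:1](C)(C)[CH3:4])(c1nc(cs1)C)c1nc(cs1)-c1sccn1>>c1nc(sc1)-c1csc(n1)N(c1nc(C)cs1)[C:2]([OH:8])=[O:7].C[C:1](C)=[CH2:4]`. This is a loss of isobutene from a tert-butyl carbamate. In the reactant a nitrogen bears two thiazole rings and the carbonyl carbon C2. C2 carries the double-bonded O8 and the single-bonded O7, and O7 joins the tert-butyl carbon C1. C4 is a methyl carbon on C1, and H4 is one of its hydrogens. In the products O8 bears the former H4, while O7-C1 and C4-H4 break. C2-O8 becomes single, C2-O7 turns into a double bond, and C1-C4 rises to a double bond in isobutene.

The forecaster pictured O8 pulling H4 from C4 in one cyclic motion. It reasoned that O7-C1 would stretch ahead of the proton transfer. C1 should then carry tertiary cation character stabilised by its methyl groups, and the carbamate unit should carry growing negative charge. The forecaster expected O7-C1 to be stretched into something close to an ion pair held together by the moving proton. It expected C4-H4 to be clearly stretched, with the proton between C4 and O8.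

For the barrier, the forecaster reasoned that the two thiazole rings would draw the nitrogen lone pair away from the carbonyl. That should make the departing carbamate a better leaving group, and it should make O8 somewhat less basic toward the proton. The forecaster judged the first effect the stronger because charge separation should drive the barrier. It expected a barrier below that of a simple alkyl carbamate. It also reasoned that the gas phase would offer no stabilisation of the charge separation, which should keep the barrier up.

The neural network potential OrbMol v2 gave the energies and coordinates. The potential was trained to match ωB97M-V with def2-TZVPD. A small network taught on related steps at the potential's target DFT level corrected the electronic energies. The scale is gas-phase electronic energy, from the path's first minimum. For the step as drawn the computation shows an activation barrier of 40.5 kcal/mol. The blind forecast of 37.0 kcal/mol for the barrier was 3.5 kcal/mol too low. The overall step comes with a reaction energy of 14.9 kcal/mol between the minima at either end, where the products remain together as one complex. The path started from a single starting conformer.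

The geometry comes next, beginning with the bond to the tert-butyl carbon. The reactant has O7-C1 of length 1.47 Å in the path's first minimum, and the saddle point shows an O7-C1 separation of 2.28 Å at the saddle. The forecast of 2.30 Å for O7-C1 came out 0.02 Å too long. The new bond to H4 appears with O8-H4 of length 1.41 Å at the saddle, and the product has O8-H4 measuring 0.98 Å at the product end.

GFN2-xTB yielded the Wiberg bond orders. The saddle point shows O7-C1 with a bond order of 0.14 at the saddle and O8-H4 with a bond order of 0.27. Around the carbonyl carbon it has C2-O8 with a bond order of 1.35 and C2-O7 with a bond order of 1.50. The carbon pair of the departing isobutene appears as C1-C4 with a bond order of 1.39. The hydrogen on C4 completes the set, with C4-H4 with a bond order of 0.53. The reactant has a C4-H4 separation of 1.09 Å at the path's start, and the saddle point shows C4-H4 of length 1.26 Å at the transition state. The guess of 1.31 Å for C4-H4 ended up 0.05 Å too long. Zero-point energy is missing from the electronic energies, while a hydrogen moves in this step.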